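The drawn structures come first: `c1(nc(nc2n(cnc21)C[C:4]#[CH:6])C#CC1(O)CCCCC1)N.c1cc(C[N:3]=[N+:7]=[N-:1])ccc1F>>C([c:4]1[cH:6][n:1][n:7][n:3]1Cc1ccc(cc1)F)n1c2nc(C#CC3(O)CCCCC3)nc(N)c2nc1`

As drawn, the step is a cycloaddition of an azide to a terminal alkyne that gives the 1,5-triazole.

What do the two partners bring? The substrate holds two alkynes. The internal one, joined to a cyclohexane ring that bears a hydroxyl group, stands unchanged in the product. The terminal one reacts: C6 bears the hydrogen, and C4 carries the methylene group that ties it to a ring nitrogen of the fused bicyclic core. In the fluorobenzyl azide, N3 carries the benzyl carbon, N7 is the central nitrogen and N1 the terminal one. In the product, C6-N1 and C4-N3 are the new bonds that close the triazole ring, and the methylene group on C4 and the benzyl group on N3 stand on neighbouring ring atoms.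

How high should the barrier be? The forecaster saw the structures, the changing bonds, the method and what was asked, and no number. The forecaster reasoned that the alkyne was unactivated, with a methylene group between it and the ring system. The forecaster judged the azide an ordinary benzyl azide and thought the para-fluorine too remote to matter. The forecaster expected the cost to come mainly from bending the azide and the alkyne. The forecaster reasoned that contacts between the two large partners would be partly lost at the transition state, and that this would raise the barrier.

How long should the two forming bonds be? The forecaster reasoned that the unsubstituted ends N1 and C6 would meet more easily, so C6-N1 should be the shorter bond at the saddle point. The forecaster expected C4-N3 to be the longer bond, with two substituted centres joining and the two methylene groups repelling each other.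

Now the energies. For these, barriers are counted from the complex of the two partners, in gas-phase electronic energy. The neural network potential OrbMol v2 gave both energies and geometries. The potential aims to copy ωB97M-V with def2-TZVPD. A small network trained on related steps at the potential's target DFT level corrected both geometries and energies.

The step has a barrier that comes to 23.1 kcal/mol; the blind forecast of 24.0 kcal/mol for the barrier lies 0.9 kcal/mol over the calculated value. For the triazole as a whole, the calculation places a -71.3 kcal/mol reaction energy from the first minimum to the last. The barrier is counted from one conformer and arrangement of the partners, and a lower one may exist.

What do the bonds look like at the saddle point? GFN2-xTB provided both the charges and the Wiberg bond orders. The two new contacts show C6-N1 with a bond order of 0.29 at the transition state and C4-N3 with a bond order of 0.24. Within the former alkyne and azide units, the computed structure has C6-C4 with a bond order of 2.58, N3-N7 with a bond order of 1.48 and N7-N1 with a bond order of 2.05.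

Last, the distances. The finished ring has C6-N1 measuring 1.36 Å at the path's product end and C4-N3 measuring 1.35 Å at the path's product end. The saddle point has C6-N1 measuring 2.11 Å at the transition state; the forecast of 2.10 Å for C6-N1 is 0.01 Å shorter than the calculated value. Its other new contact has C4-N3 of length 2.15 Å at the saddle; the guess of 2.30 Å for C4-N3 is 0.15 Å longer than the calculated value.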